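Question: which bonds are new and which are gone between the two sides of `C/[C:6](=[N:9]\c1ccco1)[O:1][c:2]1ccccc1>>C[C:6]([N:9](c1ccco1)[c:2]1ccccc1)=[O:1]`, and what does the calculation give for this step?

The step drawn here, read from left to right, is a Chapman rearrangement.

On the left-hand side, a phenyl ring sits on O1 through its ring carbon C2, and a furan ring sits on N9 through the ring carbon next to the furan oxygen. Neither ring carries a substituent. A methyl group sits on C6, the carbon between O1 and N9. This molecule is an imidate: C6 and N9 share a double bond, C6 and O1 a single bond. C2 and N9 stand at the two ends of the chain C2, O1, C6, N9. The right-hand side is an amide of acetic acid and an isomer of the left-hand molecule, with the same atoms joined differently. Its nitrogen N9 bears the phenyl ring through C2 and the furan ring, and carries no hydrogen. The new bond on the product side is C2-N9, and it joins the two ends of that chain. The bond that is gone is C2-O1. O1 is a carbonyl oxygen on the product side, bonded to C6 alone: O1-C6 rises to a double bond, and C6-N9 drops to a single bond.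

For both reaction energies the reactant side's energy is taken off the product side's: a difference between the reactant and the product, each at its lowest located minimum; in this class one molecule becomes another; the geometries, the harmonic frequencies and the energies all come from one level, B3LYP-D3(BJ)/def2-SVP in the gas phase. The electronic reaction energy of this step, -14.1 kcal/mol, becomes -13.6 kcal/mol with zero-point energy: the correction amounts to +0.5 kcal/mol. With the count of molecules unchanged no vibration is won from free motion or lost to it; each vibration holds zero-point energy even at absolute zero, and the correction comes from how stiff the vibrations are on either side. For the 14,077 computed steps of whatever class in which one molecule becomes another, the largest with 26 non-hydrogen atoms, the correction has a median of 0.0 kcal/mol, and four in five lie between -0.9 kcal/mol and +1.8 kcal/mol; a step of an unknown class can go by its electronic reaction energy alone, give or take 1.8 kcal/mol. For the 151 steps counted in this class alone the correction has a median of +0.6 kcal/mol and spans +0.3 kcal/mol to +0.8 kcal/mol in four cases of five; the step told here stands inside that range. Knowing the class sharpens the estimate: add 0.6 kcal/mol to the electronic reaction energy of a further step to reach the one with zero-point energy, margin 0.3 kcal/mol (how far that range reaches from its median); what the margin covers is the correction's spread, not the error of a reaction energy. This step by the coarser rule: -14.1 kcal/mol unchanged, against -13.6 kcal/mol from the calculation, a gap of 0.5 kcal/mol, inside that rule's margin of 1.8 kcal/mol. Worked with the class's median, -14.1 kcal/mol plus 0.6 kcal/mol comes to -13.5 kcal/mol, 0.1 kcal/mol from the computed -13.6 kcal/mol, inside the class's margin of 0.3 kcal/mol; of the two the class's rule lands nearer.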